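The forecaster had the drawn structures, the list of bonds that change, the level of theory and the medium, and no number from the calculation. The reactant is `[H]/N=C(\C=O)NC(=O)O` and the product is `[H]/N=C1/NC1(O)OC=O`; with labels on the reacting atoms the step is `[H]/N=[C:9](/N[C:4](O)=[O:7])[CH:1]=O>>[H]/N=[C:9]1/N[C:4]1(O)[O:7][CH:1]=O`. As drawn, the formyl carbon C1 sits on the imine carbon C9, and C9 is joined through a nitrogen to the carbamic acid carbon C4, which carries the carbonyl oxygen O7. In the product C1 is bonded to O7 as a formate ester, and C9, the nitrogen and C4 make up a three-membered ring. To get there, C9-C1 breaks, C1-O7 forms, C4-C9 forms, and C4-O7 drops to a single bond.

From the structures one would expect nothing in the reactant to be set up for this change. The forecaster reasoned that the formyl group would have to travel from carbon across the nitrogen bridge to oxygen while a small ring closes. It thought the lone pair on the imine nitrogen could push toward C9 as C1 leaves, and it judged O7 a reasonable nucleophile toward the formyl carbon. The forecaster pictured C1 bridging C9 and O7 while C4 and C9 approach each other. It expected an acyl shift, a ring closure and reorganisation at several centres in one event to cost more than an ordinary acyl transfer would. For the geometry, the forecaster expected the new carbon-oxygen contact to be partly made and longer than a normal ester bond. The ring-closing carbon-carbon contact should, in the forecaster's view, be a little longer still, because it thought the small ring would resist closing. The forecaster reasoned that the breaking and the making are coupled, so it expected a saddle point midway between the two ends.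

Now to the computed path. The path runs in one stage, the reacting atoms form a ring of four atoms at the saddle point, and the structure there has a single imaginary frequency of 741i cm-1. The ring-closing contact comes first: the optimised geometry shows C4-C9 measuring 1.84 Å at the transition state, against C4-C9 measuring 1.48 Å at the product end of the path. On this distance, the blind forecast of 2.05 Å for C4-C9 at the transition state came out 0.21 Å too long. The ester contact is next, with C1-O7 measuring 1.57 Å and C1-O7 measuring 1.33 Å at the product end of the path. The blind forecast of 1.95 Å for C1-O7 at the transition state came out 0.38 Å too long. The bond being given up appears as C9-C1 measuring 2.18 Å, compared with C9-C1 measuring 1.53 Å at the reactant end of the path.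

How far has each bond come? A word on terms: bond orders are Wiberg bond orders in the IAO basis and charges are IAO charges, at B3LYP-D3(BJ)/def2-SVP. By that count C9-C1 has made 71% of its change in bond order at the transition state, and C1-O7 has made 57% of its change in bond order. For the ring closure, C4-C9 has made 41% of its change in bond order, and the three forming and breaking bonds have made 56% of their change in bond order on average. As to where the saddle point lies along the path, the blind forecast that the transition state would be central holds: the transition state is central.

What remains is the height of the climb. For the energies, barriers are counted from the minimum at the reactant end of the path; unless something else is named they are given in electronic energy, in the gas phase, at ωB97M-V/def2-TZVP//B3LYP-D3(BJ)/def2-SVP. The product end lies at a reaction energy in electronic energy between the minima at the two ends of the path at ωB97M-V/def2-TZVP//B3LYP-D3(BJ)/def2-SVP in the gas phase that comes to 46.7 kcal/mol. The saddle point stands at a barrier in electronic energy above the minimum at the reactant end of the path at ωB97M-V/def2-TZVP//B3LYP-D3(BJ)/def2-SVP in the gas phase that comes to 92.8 kcal/mol. Against that figure, the blind forecast of 58.0 kcal/mol for the barrier in electronic energy above the minimum at the reactant end of the path at ωB97M-V/def2-TZVP//B3LYP-D3(BJ)/def2-SVP in the gas phase came out 34.8 kcal/mol too low.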